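I look at the whole step. `[Pd:4]([Cl:2])([C@H:5](C(=O)OC)[CH2:1]c1nc2n(cnc2c(-c2ccco2)n1)Cc1ccc(cc1)F)<-[C:6]1N(C)C(=C(C)N1C)C>>[PdH:4]<-1(<-[C:6]2N(C(=C(N2C)C)C)C)(<-[CH:5](C(=O)OC)=[CH:1]1c1nc2n(Cc3ccc(cc3)F)cnc2c(-c2occc2)n1)[Cl:2]` I start at the far end of the starting form, at the fluorine on the phenyl ring. It sits para to a methylene. That methylene leads to a ring nitrogen of a purine core. I walk around the core and find a furan ring, attached through the carbon next to its oxygen. Between core nitrogens I reach the carbon that carries C1. C1 holds H1 and is bonded to C5. C5 carries a methyl ester and is bonded to Pd4. Here the walk ends.

What sits on the metal? The ligands on Pd4 at the start include a tetramethyl imidazolylidene carbene and chloride. The drawing shows a beta-hydride elimination at palladium. Which atoms move? By the drawing, Pd4-H1 forms, and C1-H1 breaks; C1 joins Pd4 as part of the bound alkene. Both energies and geometries rest on the neural network potential OrbMol v2. I now turn to what the drawing leaves open.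

Does Pd4 already touch the atoms that move? Though it is not drawn, at the start H1 and C1 are already held by Pd4, an agostic contact. How do the groups lie around the metal? At the start C5 stands across Pd4 from C6, at the end the former H1 from Cl2; forms with the ligands rearranged were not computed. And how do the ester and the purine core lie on the new alkene? The bound alkene ends with its two groups on opposite sides of the double bond. This is a single step of the cycle, from a complex treated as formed.

Now the shape, point by point. I begin with the atoms that move. C1-H1 is 1.23 Å before the step and 1.65 Å at the transition state. Pd4-H1 runs from 1.56 Å at the saddle to 1.54 Å after the step. I turn to the carbon backbone and its contacts with the metal. Pd4-C1 runs from 2.26 Å before the step to 2.21 Å at the transition state. At the transition state Pd4-C5 comes to 2.13 Å; it is 2.04 Å before the step and 2.23 Å after the step. C5-C1 is 1.48 Å before the step, 1.41 Å in the transition state and 1.37 Å after the step. Last come the ligands that stay on Pd4. Before the step Pd4-C6 is 2.06 Å, at the saddle point 2.03 Å, after the step 1.99 Å. Pd4-Cl2 is 2.38 Å in the transition state, against 2.33 Å before the step and 2.42 Å after the step.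

What does the step cost? OrbMol v2 imitates ωB97M-V/def2-TZVPD, and a small network taught at that level on like steps corrected the electronic energies. I set up the energies with care. The zero is the starting form, with gas-phase electronic energy, unless said otherwise. I read a 2.5 kcal/mol barrier in electronic energy and a barrier of 1.3 kcal/mol in free energy (298 K, one atmosphere, low modes after Grimme). A single starting conformer lies behind the barrier. I go on to the end of the step. Counted from the start, the final form is 1.2 kcal/mol lower in electronic energy. In free energy at 298 K the end lies at -2.1 kcal/mol against the start. The correction enters the electronic energy only, and the thermal terms are the potential's own. I note two cautions before I stop. The electronic energies include no zero-point energy, while a hydrogen moves in this step. In one direction, forward or back, the barrier is near the error of the method.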